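A: Here are the bonds to make and break, in `C[B@H-:5](C1CC1)[N+:8](C)=[CH2:4]>>C[B:5](C1CC1)[N:8](C)[CH3:4]`: H5-C4 forms and B5-H5 breaks. In the same step, C4-N8 drops to a single bond.

B: What else stands on those atoms as drawn?

A: B5 carries a methyl group, a three-membered carbon ring and H5, and N8 carries a methyl group. On the left, B5 has the formal minus charge and N8 the formal plus; on the right, neither atom is charged. The step drawn here, read from left to right, is a hydride shift from boron to carbon in the Lewis adduct of a borane and an imine. The step starts from the Lewis adduct of the borane and the imine, and the B-N bond stays; the saddle point and the path are computed here for that adduct alone, in the gas phase.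

B: How high is the saddle point, then? In which kind of energy, and counted from where?

A: Start with the convention: unless the sentence names something else, read every energy as electronic energy at ωB97M-V/def2-TZVP on geometries from B3LYP-D3(BJ)/def2-SVP in the gas phase and every barrier as measured from the reactant at its lowest located minimum. H5, crossing from B5 to C4, faces a barrier that comes to 27.6 kcal/mol above the reactant at its lowest located minimum, in electronic energy at ωB97M-V/def2-TZVP//B3LYP-D3(BJ)/def2-SVP in the gas phase.

B: That is the bare electronic energy. Where does zero-point energy place it?

A: With that term included, the step has a barrier that comes to 26.1 kcal/mol above the reactant at its lowest located minimum, in electronic energy with zero-point energy at ωB97M-V/def2-TZVP//B3LYP-D3(BJ)/def2-SVP in the gas phase. Beside it, going from electronic energy to electronic energy with zero-point energy at B3LYP-D3(BJ)/def2-SVP in the gas phase lowers the barrier, counted from the reactant at its lowest located minimum, by 1.5 kcal/mol.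

B: And the enthalpy?

A: The enthalpy of activation is the enthalpy of the saddle point minus that of the reactant, each being electronic energy plus zero-point and thermal terms. For this step the calculation finds a barrier that comes to 25.9 kcal/mol above the reactant at its lowest located minimum, in enthalpy at ωB97M-V/def2-TZVP//B3LYP-D3(BJ)/def2-SVP in the gas phase. Beside it, going from electronic energy to enthalpy at B3LYP-D3(BJ)/def2-SVP in the gas phase lowers the barrier, counted from the reactant at its lowest located minimum, by 1.7 kcal/mol.

B: Free energy next?

A: The harmonic treatment gives a barrier that comes to 26.5 kcal/mol above the reactant at its lowest located minimum, in free energy (harmonic, 1 atm) at ωB97M-V/def2-TZVP//B3LYP-D3(BJ)/def2-SVP in the gas phase.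

B: Where does the treatment of low modes after Grimme put it?

A: That route gives a barrier that comes to 26.2 kcal/mol above the reactant at its lowest located minimum, in free energy (low modes after Grimme, 1 atm) at ωB97M-V/def2-TZVP//B3LYP-D3(BJ)/def2-SVP in the gas phase.

B: What about the standard state? Take each route to the molar one.

A: The harmonic route shows a barrier that comes to 26.5 kcal/mol above the reactant at its lowest located minimum, in free energy (harmonic, 1 M) at ωB97M-V/def2-TZVP//B3LYP-D3(BJ)/def2-SVP in the gas phase. The Grimme route shows a barrier that comes to 26.2 kcal/mol above the reactant at its lowest located minimum, in free energy (low modes after Grimme, 1 M) at ωB97M-V/def2-TZVP//B3LYP-D3(BJ)/def2-SVP in the gas phase.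

B: All of those count from the reactant at its lowest located minimum. What about the minimum at the reactant end of the path?

A: That is a starting point of its own. The saddle point has a barrier that comes to 27.4 kcal/mol above the minimum at the reactant end of the path, in electronic energy at ωB97M-V/def2-TZVP//B3LYP-D3(BJ)/def2-SVP in the gas phase.

B: Where does the step lead?

A: It leads to `C[B:5](C1CC1)[N:8](C)[CH3:4]`, with the former H5 now on C4 and no formal charge on B5 or N8. The step has a reaction energy of -35.0 kcal/mol between the minima at the two ends of the path, in electronic energy at ωB97M-V/def2-TZVP//B3LYP-D3(BJ)/def2-SVP in the gas phase. The same pair of minima has a reaction energy of -35.1 kcal/mol between the minima at the two ends of the path, in electronic energy at B3LYP-D3(BJ)/def2-SVP in the gas phase.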